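Let us start with what is drawn on the board. One molecule is `[H]/[N:3]=[CH:4]/[CH:6]=[CH2:7]`: an imine nitrogen N3 doubly bonded to C4, then C6, then a terminal methylene C7, a chain of four conjugated atoms. The other is `O=[CH:8][NH2:5]`: a carbonyl carbon C8 that carries one hydrogen, H8, and an amino group whose nitrogen N5 carries H5. The products are `[CH2:6]1[CH2:7][CH:4]1[NH2:3]`, a three-membered carbon ring with an amino group on C4, and `O=[C:8]=[NH:5]`.

We can read the bookkeeping straight off these drawings. N5-H5 breaks and H5-N3 forms, which puts one hydrogen on the imine nitrogen. C8-H8 breaks and H8-C6 forms, which puts the other hydrogen on the inner carbon of the chain. C4-C7 forms, and that bond closes the small ring. C4-N3 drops to a single bond, C6-C7 drops to a single bond, and N5-C8 rises to a double bond. The reacting atoms make a ring of eight at the transition state.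

What would one say from the structures alone? The forecaster reasoned that the hydrogen on C8 sits in a strong bond and would have to leave like a hydride toward a poor acceptor at C6. It thought that the amide hydrogen would find a good acceptor in N3, the most basic site of the chain. The forecaster therefore expected H5-N3 to change before C8-H8, with the ring closure coming at the end. It reasoned that the hydride shift and the cyclisation would come after the proton had moved, so the transition state should be late. The path was expected to run in two stages, proton transfer and then hydride transfer with cyclisation, with no minimum between them. The forecaster argued that the small ring, the strong bond to be broken and the poor acceptor should all push the barrier up.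

Now we walk along the path, and we need two conventions for that. For the energies, barriers are counted from the complex of the two partners; unless something else is named they are given in electronic energy, in the gas phase, at B3LYP-D3(BJ)/def2-SVP. For the bonds, bond orders are Wiberg bond orders in the IAO basis and charges are IAO charges.

We look at the reactant end of the stretch and ask where the two hydrogens stand between their old and new partners: at 1% of the stretch of the path in which the bonds change the electronic energy at B3LYP-D3(BJ)/def2-SVP in the gas phase is 25.6 kcal/mol above the complex of the two partners, with H8-C6 at 1.74 Å (bond order 0.08), H5-N3 at 1.72 Å (0.13), C4-C7 at 2.32 Å (0.03), C8-H8 at 1.10 Å (0.83), N5-H5 at 1.04 Å (0.78).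

Next we go to the top of the profile and look at the same five bonds. There, at 39% of that stretch the energy is 65.3 kcal/mol, with H8-C6 at 1.31 Å (bond order 0.52), H5-N3 at 1.07 Å (0.71), C4-C7 at 2.20 Å (0.30), C8-H8 at 1.42 Å (0.37), N5-H5 at 1.67 Å (0.18). This top is the saddle point, as the transition state lies at 39% of the stretch of the path in which the bonds change.

How high is the climb? On the path's own surface we have a 65.3 kcal/mol barrier in electronic energy above the complex of the two partners at B3LYP-D3(BJ)/def2-SVP in the gas phase. The single-point refinement on the same geometry yields a 74.5 kcal/mol barrier in electronic energy above the complex of the two partners at ωB97M-V/def2-TZVP//B3LYP-D3(BJ)/def2-SVP in the gas phase. On the height, the blind forecast of 58.0 kcal/mol for the barrier in electronic energy above the complex of the two partners at B3LYP-D3(BJ)/def2-SVP in the gas phase lies 7.3 kcal/mol under the calculated value.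

What about the position of the saddle point? The blind forecast that the transition state would be late does not hold: judged by how far the bond changes have come, the transition state is central.

Which bond changes can be put in sequence? For the proton and the ring closure, along the path H5-N3 changes before C4-C7. Between the two hydrogen transfers, the blind forecast that H5-N3 would change before C8-H8 along the path has the numbers leaning in its favour: the bond orders at the saddle point put H5-N3 ahead, though not by enough on every measure for a firm call.

Last comes the overall form of the path: the forecast that the path would run in two stages does not hold: the path runs in one stage.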